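Question: how does the four-centre exchange `O[CH:6]=[O:8].C=[CH:3][NH:4]N>>C=[CH:3][O:8][C@@H:6](O)[NH:4]N` run along its path, where does its transition state lie, and how high is its barrier?

Start with the drawn structures. In `O[CH:6]=[O:8]` the carbon C6 bears a hydrogen and a hydroxyl group and is doubly bonded to O8. In `C=[CH:3][NH:4]N` the nitrogen N4 sits between the vinyl carbon C3 and a terminal amino group, and it carries one hydrogen. C3 is one end of the carbon-carbon double bond, whose other end is a methylene group. In the product `C=[CH:3][O:8][C@@H:6](O)[NH:4]N` N4 is attached to C6, and O8 bridges C6 and C3. Reading the two sides against each other, N4-C6 forms, C3-O8 forms and N4-C3 breaks, while C6-O8 drops to a single bond. The hydroxyl group, the amino group and the double bond of the vinyl group are drawn alike on both sides. The reacting atoms N4, C6, O8 and C3 form a ring of four atoms at the transition state.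

From the structures alone a forecaster reasoned as follows. The forecaster thought that N4 with its lone pair was the only real nucleophile (true only among the reacting atoms, as the terminal amino group is nucleophilic too) and that C6 was the electrophilic carbon, so that attack of N4 on C6 should open the sequence. It reasoned that O8 would need to become alkoxide-like to bond to C3 and push the nitrogen off. The forecaster argued that conjugation of the nitrogen lone pair into the alkene would stiffen the old vinylic bond to nitrogen, so that this bond should resist until forced. The new bond to nitrogen was therefore expected to be made before the old one is cleaved. The transition state was expected to be late. The forecaster pictured a single pass over the saddle that would run in two stages, an addition and then a migration. The forecaster judged a ring of four atoms with no proton relay to be costly, and a high barrier was expected.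

Now the path itself, from the reactant end. Two conventions apply throughout: energies are given in electronic energy at B3LYP-D3(BJ)/def2-SVP in the gas phase, unless something else is named, and a barrier is counted from the complex of the two partners, and bond orders are Wiberg bond orders in the IAO basis. The place to look near the start is the gap between N4 and C6, set against the gap between O8 and C3: 24% into the stretch of the path in which the bonds change, the electronic energy at B3LYP-D3(BJ)/def2-SVP in the gas phase stands at 29.7 kcal/mol above the complex of the two partners; N4-C6 is 2.00 Å long (bond order 0.25), C3-O8 is 2.46 Å long (0.01), N4-C3 is 1.41 Å long (1.06).

What to look at next is the top of the profile. The calculation places there a barrier in electronic energy above the complex of the two partners at B3LYP-D3(BJ)/def2-SVP in the gas phase that comes to 72.7 kcal/mol. A single-point refinement on the same geometry yields a barrier in electronic energy above the complex of the two partners at ωB97M-V/def2-TZVP//B3LYP-D3(BJ)/def2-SVP in the gas phase that comes to 67.2 kcal/mol. On the height, the blind forecast of 50.0 kcal/mol for the barrier in electronic energy above the complex of the two partners at B3LYP-D3(BJ)/def2-SVP in the gas phase came out 22.7 kcal/mol too low.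

Where on the path does this summit stand? The transition state comes at 68% of the stretch of the path in which the bonds change. The blind forecast that the transition state would be late does not hold: judged by how far the bond changes have come, the transition state is central.

Do the bonds change one after the other? As for the sequence, the forecast that N4-C6 would change before N4-C3 along the path holds: along the path N4-C6 changes before N4-C3. For the remaining pair, along the path C3-O8 and N4-C3 change together. Regarding the form of the path, the blind forecast that the path would run in two stages does not hold: the path runs in one stage.

Finally the product end, where the question is what remains between N4 and C3 and what O8 has become: 100% into the stretch of the path in which the bonds change, the electronic energy at B3LYP-D3(BJ)/def2-SVP in the gas phase stands at 39.0 kcal/mol above the complex of the two partners; N4-C6 is 1.42 Å long (bond order 1.02), C3-O8 is 1.40 Å long (0.97), N4-C3 is 2.25 Å long (0.06).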